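`CC(=O)[N:7]1[CH2:3][CH:1]=[C:4]1C1OCCO1`

A: An acetyl group sits on N7 and a dioxolane ring sits on C4, in `CC(=O)[N:7]1[CH2:3][CH:1]=[C:4]1C1OCCO1>>CC(=O)/[N:7]=[C:4](\C1OCCO1)[CH:1]=[CH2:3]`. C3, next to N7, is a methylene. C1 carries one hydrogen and its double bond to C4.

B: Which bonds change as drawn?

A: N7-C3 breaks. N7-C4 rises to a double bond. C1-C3 rises to a double bond as well, and C4-C1 drops to a single bond.

B: And the two groups?

A: The acetyl group stays on N7 and the dioxolane ring stays on C4. As drawn, every change lies among N7, C3, C1 and C4. C3 ends as a terminal methylene.

The step drawn here, read from left to right, is a ring opening of N-acyl-2-azetines to N-acyl-1-azadienes.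

B: Where do the structures come from?

A: The saddle point and the minima on both sides were optimised at B3LYP-D3(BJ)/def2-SVP. Every other level is a single point on those geometries.

B: Then two things are open. How high is the barrier at the geometry's own level, and how far does the number differ at each of the others?

A: For the energies, what follows is electronic energy at B3LYP-D3(BJ)/def2-SVP in the gas phase, with each barrier counted from the reactant at its lowest located minimum, wherever nothing else is named.

B: Give me the shifts before any barrier. Begin with the two levels that keep the basis set of the geometry's level.

A: Set against B3LYP-D3(BJ)/def2-SVP, PBE0-D3(BJ)/def2-SVP//B3LYP-D3(BJ)/def2-SVP raises the barrier, counted from the reactant at its lowest located minimum, by 4.6 kcal/mol; both barriers are in electronic energy in the gas phase. Next, set against B3LYP-D3(BJ)/def2-SVP, ωB97X-D/def2-SVP//B3LYP-D3(BJ)/def2-SVP raises the barrier, counted from the reactant at its lowest located minimum, by 5.9 kcal/mol; both barriers are in electronic energy in the gas phase.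

B: Now the two levels with another basis set.

A: Set against B3LYP-D3(BJ)/def2-SVP, ωB97X-D/6-311+G(d,p)//B3LYP-D3(BJ)/def2-SVP raises the barrier, counted from the reactant at its lowest located minimum, by 3.7 kcal/mol; both barriers are in electronic energy in the gas phase. The last of them is this: set against B3LYP-D3(BJ)/def2-SVP, M06-2X/6-31G(d)//B3LYP-D3(BJ)/def2-SVP raises the barrier, counted from the reactant at its lowest located minimum, by 4.3 kcal/mol; both barriers are in electronic energy in the gas phase.

B: What are the barriers themselves, in that same order, starting from the geometry's own level?

A: The calculation starts with a 35.9 kcal/mol barrier in electronic energy above the reactant at its lowest located minimum at B3LYP-D3(BJ)/def2-SVP in the gas phase. Next comes a 40.5 kcal/mol barrier in electronic energy above the reactant at its lowest located minimum at PBE0-D3(BJ)/def2-SVP//B3LYP-D3(BJ)/def2-SVP in the gas phase. Then the step has a 41.8 kcal/mol barrier in electronic energy above the reactant at its lowest located minimum at ωB97X-D/def2-SVP//B3LYP-D3(BJ)/def2-SVP in the gas phase. The following entry is a 39.6 kcal/mol barrier in electronic energy above the reactant at its lowest located minimum at ωB97X-D/6-311+G(d,p)//B3LYP-D3(BJ)/def2-SVP in the gas phase. The series closes with a 40.2 kcal/mol barrier in electronic energy above the reactant at its lowest located minimum at M06-2X/6-31G(d)//B3LYP-D3(BJ)/def2-SVP in the gas phase.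

B: And what separates the azadiene from the azetine, level by level?

A: The step opens with a reaction energy that comes to -13.7 kcal/mol in electronic energy between the reactant and the product, each at its lowest located minimum at B3LYP-D3(BJ)/def2-SVP in the gas phase. Next stands a reaction energy that comes to -7.9 kcal/mol in electronic energy between the reactant and the product, each at its lowest located minimum at PBE0-D3(BJ)/def2-SVP//B3LYP-D3(BJ)/def2-SVP in the gas phase. Then comes a reaction energy that comes to -8.9 kcal/mol in electronic energy between the reactant and the product, each at its lowest located minimum at ωB97X-D/def2-SVP//B3LYP-D3(BJ)/def2-SVP in the gas phase. The step also has a reaction energy that comes to -11.0 kcal/mol in electronic energy between the reactant and the product, each at its lowest located minimum at ωB97X-D/6-311+G(d,p)//B3LYP-D3(BJ)/def2-SVP in the gas phase. The series ends on a reaction energy that comes to -12.4 kcal/mol in electronic energy between the reactant and the product, each at its lowest located minimum at M06-2X/6-31G(d)//B3LYP-D3(BJ)/def2-SVP in the gas phase.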